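How high is the barrier of this step, and what exactly does that one number mean?

Start with the drawing: `C/[N+:8]([O-:6])=[CH:1]/c1cccs1.FC[C:5]#[CH:9]>>C[N:8]1[O:6][C:5](CF)=[CH:9][C@H:1]1c1cccs1`. C1 carries a thienyl ring and one hydrogen, and a double bond joins it to N8, which bears a methyl group and O6. In the other partner, C9 is the terminal carbon of the triple bond and holds one hydrogen, while C5 carries the fluoromethyl group. As drawn, from left to right, this step is a 1,3-dipolar cycloaddition of a nitrone to an alkyne. Two bonds form, C1-C9 and O6-C5, and the product holds a ring of five atoms: C1, N8, O6, C5 and C9. C1-N8 drops to a single bond, and C9-C5 is triple on the left and double on the right.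

What would a forecaster make of these groups? The forecaster reasoned that conjugation with the thienyl ring should stabilise the nitrone and add slightly to the barrier. Turning that ring partly out of conjugation was expected to cost a little more. The forecaster judged the fluoromethyl group a weak inductive help to the approach. The stiff triple bond should also demand some bending on the way up. For the reaction energy, the forecaster reasoned that trading two pi bonds for two sigma bonds should release energy, and that the weak nitrogen-oxygen bond in the ring should give some of it back. Counting from the complex was expected to add a little to the barrier and trim a little from the energy released.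

Several figures can belong to one saddle point. The frame for what comes next: the setting, unless another is named: electronic energy, ωB97M-V/def2-TZVP//B3LYP-D3(BJ)/def2-SVP, the gas phase, with a barrier measured from the complex of the two partners. The calculation arrives at a 20.3 kcal/mol barrier in electronic energy above the complex of the two partners at ωB97M-V/def2-TZVP//B3LYP-D3(BJ)/def2-SVP in the gas phase. The blind forecast of 16.0 kcal/mol for the barrier in electronic energy above the complex of the two partners at ωB97M-V/def2-TZVP//B3LYP-D3(BJ)/def2-SVP in the gas phase turned out 4.3 kcal/mol too low.

Does that figure stay put when the method is varied on the same structures? With the saddle point and the minima on both sides kept as optimised at B3LYP-D3(BJ)/def2-SVP, the barrier in electronic energy above the complex of the two partners in the gas phase comes to 18.6 kcal/mol at B3LYP-D3(BJ)/def2-SVP, 16.1 kcal/mol at PBE0-D3(BJ)/def2-SVP, 18.4 kcal/mol at PBE0-D3(BJ)/def2-TZVP, 21.7 kcal/mol at ωB97X-D/6-311+G(d,p) and 20.3 kcal/mol at ωB97M-V/def2-TZVP. Three shifts can be read against the level of the geometries. Take two of them in turn: going from B3LYP-D3(BJ)/def2-SVP to PBE0-D3(BJ)/def2-SVP//B3LYP-D3(BJ)/def2-SVP, in electronic energy in the gas phase, lowers the barrier, counted from the complex of the two partners, by 2.5 kcal/mol. Next, going from B3LYP-D3(BJ)/def2-SVP to PBE0-D3(BJ)/def2-TZVP//B3LYP-D3(BJ)/def2-SVP, in electronic energy in the gas phase, moves the barrier, counted from the complex of the two partners, by 0.2 kcal/mol: the two values count as about the same. Then there is the third: going from B3LYP-D3(BJ)/def2-SVP to ωB97X-D/6-311+G(d,p)//B3LYP-D3(BJ)/def2-SVP, in electronic energy in the gas phase, raises the barrier, counted from the complex of the two partners, by 3.1 kcal/mol.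

A continuum around the molecules is the last thing the calculation varies. The barrier, counted from the complex of the two partners, rises by 1.8 kcal/mol on the way from the gas phase into a conductor-like polarizable continuum model of acetonitrile, at B3LYP-D3(BJ)/def2-SVP, in electronic energy. The barrier, counted from the complex of the two partners, rises by 1.6 kcal/mol on the way from the gas phase into the SMD (solvation model based on density) continuum model of acetonitrile, at B3LYP-D3(BJ)/def2-SVP, in electronic energy. A different solvent closes the series: the barrier, counted from the complex of the two partners, moves by 0.8 kcal/mol on the way from the gas phase into the SMD (solvation model based on density) continuum model of toluene, at B3LYP-D3(BJ)/def2-SVP, in electronic energy: the two values count as about the same.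

Now to where the step leads. The step ends with a -33.4 kcal/mol reaction energy in electronic energy between the minima at the two ends of the path at B3LYP-D3(BJ)/def2-SVP in the gas phase. It also shows a -38.9 kcal/mol reaction energy in electronic energy between the minima at the two ends of the path at ωB97M-V/def2-TZVP//B3LYP-D3(BJ)/def2-SVP in the gas phase. The blind forecast of -42.0 kcal/mol for the reaction energy in electronic energy between the minima at the two ends of the path at ωB97M-V/def2-TZVP//B3LYP-D3(BJ)/def2-SVP in the gas phase turned out 3.1 kcal/mol too low.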